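In `[CH:6]#[N+:4][S-:2].O=C(Oc1ccccc1)[CH:1]=[CH2:9]>>O=C(Oc1ccccc1)[C@@H:1]1[CH:6]=[N:4][S:2][CH2:9]1` the bonds that have to be made are C6-C1 and S2-C9, while C6-N4 drops to a double bond and C1-C9 drops to a single bond. The step drawn here, read from left to right, is a 1,3-dipolar cycloaddition of a nitrile sulfide to an alkene.

The nitrile sulfide `[CH:6]#[N+:4][S-:2]` is a chain of three heavy atoms, C6, N4 and S2, in that order. C6 carries one hydrogen and is triply bonded to N4. N4 bears the formal positive charge, and S2, at the other end of the chain, bears the formal negative charge and has no further substituent. The alkene `[CH2:9]=[CH:1]C(=O)Oc1ccccc1` is the phenyl ester of acrylic acid. Its double bond joins C1 and C9. C1 carries one hydrogen and the carbonyl carbon of the ester group, whose single-bonded oxygen carries the phenyl ring, and C9 is the unsubstituted methylene end. As drawn, the carbon end of the nitrile sulfide meets the alkene carbon that carries the ester group, and the sulfur end meets the methylene end. The ester group and the phenyl ring hold none of the bonds that change.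

The product `O=C(Oc1ccccc1)[C@@H:1]1[CH:6]=[N:4][S:2][CH2:9]1` contains a new five-membered ring that holds carbon, nitrogen and sulfur, and its drawing carries no formal charges. C1 is now a stereocentre, drawn in one configuration, with its hydrogen, the ester group and two ring bonds. C6 bears its hydrogen and a double bond to N4, and C9 is a ring methylene bonded to S2.

Barriers from the complex of the two partners, in electronic energy, in the gas phase, on geometries optimised at B3LYP-D3(BJ)/def2-SVP. Counted from the separated molecules this step's barrier at M06-2X/def2-TZVP is 5.1 kcal/mol: the two first bind to a complex 7.2 kcal/mol below them, and it is from that complex that the climb to the saddle point starts; so the barriers here count from it. At M06-2X/def2-TZVP this step's barrier is 12.3 kcal/mol, at ωB97M-V/def2-TZVP 11.5 kcal/mol: a move by -0.8 kcal/mol. Eight of ten of the 667 steps of its class computed alike show a move between -1.5 kcal/mol and -0.3 kcal/mol, with a median of -0.9 kcal/mol: this step lies inside that span. The barrier at M06-2X/def2-TZVP with the class's median added came within 0.6 kcal/mol of the barrier at ωB97M-V/def2-TZVP in eight of ten or more of these steps: allow for as much on a next step of the class. For this step the sum is 11.4 kcal/mol and the barrier at ωB97M-V/def2-TZVP 11.5 kcal/mol: 0.1 kcal/mol apart, within the allowance; taken as it is, the barrier at M06-2X/def2-TZVP misses that at ωB97M-V/def2-TZVP by 0.8 kcal/mol; this step is itself among the 667 steps counted.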